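Which bonds have to be made and which lose bond order between the labelled atoms of `C/[N+:2]([O-:5])=[CH:7]/c1ccccc1Cl.FC(F)(F)[C:4]#[CH:9]>>C[N:2]1[O:5][CH:9]=[C:4](C(F)(F)F)[C@H:7]1c1ccccc1Cl`, and what barrier does this step have?

As drawn, from left to right, this step is a 1,3-dipolar cycloaddition of a nitrone to an alkyne.

The bonds to be made are C7-C4 and O5-C9. In the same step C7-N2 drops to a single bond from the double bond of the nitrone, and C4-C9, the triple bond of the alkyne, is drawn as a double bond in the product.

The reacting atoms of the nitrone form a chain of three: O5, N2 and C7. O5 is bonded to N2 alone and bears the formal negative charge. N2 bears the formal positive charge and a methyl group. C7 bears one hydrogen and a benzene ring, and that ring has a chlorine atom on the carbon next to the one attached to C7.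

The alkyne is a chain of three carbons. C9 is its end and bears one hydrogen, while C4 bears a trifluoromethyl group. The product as drawn joins C4, the carbon with the trifluoromethyl group, to C7, and C9, the carbon with the hydrogen, to O5.

What is new in the product is a ring of five atoms, closed by these two bonds. The formal charges on N2 and O5 are gone. C7 is now a stereocentre, drawn as one enantiomer, and C4 and C9 each keep their substituent on the new carbon-carbon double bond.

Both barriers are electronic energies in the gas phase, counted from the separated molecules, on geometries from B3LYP-D3(BJ)/def2-SVP.

Between M06-2X/def2-TZVP and ωB97M-V/def2-TZVP this step's barrier moves by -2.0 kcal/mol: from 11.2 kcal/mol to 9.2 kcal/mol.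

Of its class 194 steps are computed alike: for them that move has a median of -1.2 kcal/mol, and eight of ten lie between -1.9 kcal/mol and -0.8 kcal/mol: this step lies under the lower end of that span.

The barrier at M06-2X/def2-TZVP with the class's median added came within 0.7 kcal/mol of the barrier at ωB97M-V/def2-TZVP in eight of ten or more of these steps: allow for as much on a next step of the class.

On this step itself 11.2 kcal/mol with the median added gives 10.0 kcal/mol, 0.8 kcal/mol from the 9.2 kcal/mol at ωB97M-V/def2-TZVP: outside that allowance.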